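`N#Cc1ccc(/[C:4]([CH:5]=[CH2:6])=[CH:9]/[CH:8]=[CH:1]\[CH3:11])cc1>>N#Cc1ccc([C:4](=[CH:5]/[CH3:6])/[CH:9]=[CH:8]\[CH:1]=[CH2:11])cc1`

`CCOC(=O)/[C:4]([CH:5]=[CH2:6])=[CH:9]/[CH:8]=[CH:1]\[CH3:11]>>CCOC(=O)[C:4](=[CH:5]/[CH3:6])/[CH:9]=[CH:8]\[CH:1]=[CH2:11]`

Each of the two reactions drawn here, read from left to right, is a [1,7]-sigmatropic hydrogen shift.

A single change separates the two structures: the group on C4. In the 4-cyanophenyl member, C4 carries a benzene ring with a cyano group opposite the point of attachment; in the ethoxycarbonyl member, it carries an ethyl ester group, bound through its carbonyl carbon. Each reactant is an open chain of seven carbons, read along C6, C5, C4, C9, C8, C1, C11. It has three conjugated double bonds, at C5-C6, C4-C9 and C1-C8, and ends in a methyl group at C11, which holds H11.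

In both members, H11-C11 breaks and H11-C6 forms. Along the chain, C5-C6 drops to a single bond, C4-C5 rises to a double bond, C9-C4 drops to a single bond, C8-C9 rises to a double bond, C1-C8 drops to a single bond and C11-C1 rises to a double bond.

C4 is in neither bond to H11. It stands two bonds from C6 and four from C11, so the changed group sits further off from both carbons that exchange the hydrogen. C4 does carry two of the bonds whose order changes, C4-C5 and C9-C4.

Each product is an isomer of its reactant, again an open triene, with a methyl group at C6, a methylene end at C11 and the group on C4.

Both members' barriers are counted from the reactant at its lowest located minimum; both kinds of energy rest on the geometries computed at B3LYP-D3(BJ)/def2-SVP, and the harmonic frequencies are computed there too; the level B3LYP-D3(BJ)/def2-SVP and the gas phase apply to every barrier here; gaps of 1.0 kcal/mol or less are left uncalled; 298.15 K and 1 atm, ideal gas, are the conditions of the free energies.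

In electronic energy one finds a barrier of 21.7 kcal/mol for the 4-cyanophenyl member and of 20.7 kcal/mol for the ethoxycarbonyl member, a gap of 1.0 kcal/mol: too close to call.

The 4-cyanophenyl member comes to a barrier of 21.4 kcal/mol in free energy, the ethoxycarbonyl member to one of 20.2 kcal/mol: the two lie 1.2 kcal/mol apart, and the ethoxycarbonyl member has the lower barrier.

The change from electronic energy to free energy moves the 4-cyanophenyl member's barrier by -0.3 kcal/mol and the ethoxycarbonyl member's by -0.5 kcal/mol; the gap, the ethoxycarbonyl member's barrier less the 4-cyanophenyl member's, goes from -1.0 kcal/mol to -1.2 kcal/mol: a move of 0.2 kcal/mol.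

Across 164 counted pairs of 66 reactions in this class, a single barrier moves by a median of 0.7 kcal/mol, the gap of a pair by a median of 0.3 kcal/mol, signs left aside; eight of ten gaps stay within 0.7 kcal/mol; the order that is called in electronic energy, in 102 pairs, stands in free energy in 79, is turned round in none and is too close to call in 23; the count takes in this pair too.

If a further pair of this class is in question, the gap in free energy is usually found within 0.7 kcal/mol of the gap in electronic energy; a single barrier is another matter: its median move, 0.7 kcal/mol, is at least twice the gap's, 0.3 kcal/mol; these numbers are on the change of the kind of energy alone, not on how true the harmonic treatment is.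

Worked on this pair: a move of 0.2 kcal/mol, within the allowance of 0.7 kcal/mol; too close to call in electronic energy, the pair's order is called in free energy: the ethoxycarbonyl member has the lower barrier.

How often such an estimate holds was counted on some computed cases of the class; for further cases it may hold less often.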